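Two reactions to run in my head. I set them down side by side, `[CH2:3]=[NH+:12][CH2-:15].N[C:2](N)=[CH2:5]>>N[C:2]1(N)[CH2:5][CH2:3][NH:12][CH2:15]1` and `[H]/[N:4]=[CH:10]/[NH2:9].O=C(O)[C-:14]=[NH2+:11]>>[H]/[N:11]=[C:14](\C(=O)O)[CH:10]([NH2:4])[NH2:9]`, the first reaction and the second reaction.

I take the first reaction. Two molecules go in. One is `[CH2:3]=[NH+:12][CH2-:15]`. It is a chain of three heavy atoms, C3, N12 and C15. C3 is a methylene carbon drawn with a double bond to N12. N12 bears one hydrogen and a formal positive charge. C15 is the other methylene end and bears the formal negative charge. The charges cancel, and the molecule is neutral overall. This is the parent azomethine ylide. The partner is `N[C:2](N)=[CH2:5]`. It is an ethene. C5 is its methylene end. C2 is the other end and carries two amino groups. I count the bonds to hydrogen: five on the ylide, six on the diaminoethene, eleven in all.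

Now the changes. Each end of the ylide meets one carbon of the ethene. C2-C15 forms. C5-C3 forms. Two bonds form, and no bond breaks. C2-C5 drops to a single bond. C3-N12 drops to a single bond. The formal charges on N12 and C15 are gone in the product. What comes out is `N[C:2]1(N)[CH2:5][CH2:3][NH:12][CH2:15]1`. It has a ring that neither molecule had. I walk round it: C2, C5, C3, N12, C15, then home to C2. Five atoms, four carbons and one nitrogen, all joined by single bonds. N12 is now a plain amine nitrogen in the ring with its one hydrogen. C2 keeps both amino groups and is bonded to C5 and C15. Every hydrogen stays on the atom that held it at the start. The eleven bonds to hydrogen are all still there in the product.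

The level is ωB97M-V/def2-TZVP on geometries from B3LYP-D3(BJ)/def2-SVP in the gas phase throughout; each barrier is counted from the separated molecules. Temperature 298.15 K; zero-point and thermal terms from a frequency calculation at B3LYP-D3(BJ)/def2-SVP. From electronic energy to free energy, the first reaction's barrier in kcal/mol reads 11.1 (electronic energy), 12.6 (zero-point energy added), 11.9 (enthalpy), 23.5 (free energy, harmonic, 1 atm), 22.0 (free energy, low modes after Grimme, 1 M).

On to the second reaction. Two molecules again. One is `[H]/[N:4]=[CH:10]/[NH2:9]`. C10 is its one carbon. C10 bears one hydrogen, a double bond to N4 and a single bond to the amino nitrogen N9. N4 bears one hydrogen. This is formamidine. The other is `O=C(O)[C-:14]=[NH2+:11]`. C14 is drawn with a formal negative charge and a double bond to N11. N11 bears the formal positive charge and two hydrogens, one of them H11. C14 also carries a carboxylic acid group. Bonds to hydrogen: four on the amidine, three on its partner, seven in all.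

The changes. C10-C14 forms, a carbon-carbon bond between the two molecules. N11-H11 breaks. N4-H11 forms. H11 goes from N11 to N4. C10-N4 drops to a single bond. Two bonds form and one breaks. The product is `[H]/[N:11]=[C:14](\C(=O)O)[CH:10]([NH2:4])[NH2:9]`. C10 is now a saturated carbon with one hydrogen, two amino groups, N4 and N9, and the link to C14. N11 keeps one hydrogen and its drawn double bond to C14, and both formal charges are gone. The acid group is untouched. The product is an open chain, and I find no ring in it. Seven bonds to hydrogen again at the end, but one of them is new.

The barrier of the second reaction, kind by kind, in kcal/mol: 7.4 (electronic energy), 6.5 (with zero-point energy), 5.8 (enthalpy), 18.0 (free energy, harmonic, 1 atm), 16.7 (free energy, low modes after Grimme, 1 M).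

At 298.15 K a move of the standard state from 1 atm to 1 M takes 1.9 kcal/mol (RT ln 24.46) off both free-energy barriers: two molecules become one saddle point in each reaction. What is left of the last step once the standard state is set aside, about +0.3 in the first reaction and about +0.5 kcal/mol in the second, is the low modes' treatment after Grimme.

I put the drawings next to each other. Both pairs hold a partner drawn with a positive nitrogen next to a negative carbon. Both products are neutral and carry no formal charge. Both end with a carbon that bears two amino groups and a new carbon-carbon link. The differences are plain too. The second reaction has oxygen, in its acid group, and the first has none. The first reaction makes two carbon-carbon bonds and closes a ring. The second reaction makes one carbon-carbon bond and one nitrogen-hydrogen bond and stays a chain. Read off the drawings, one or more of the bonds that form or break in the second reaction end at a hydrogen atom, in the first reaction none does; both start from two molecules and end as one.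

Ring closure against hydrogen hand-over: in electronic energy the first reaction's barrier is the higher by 3.7 kcal/mol, in free energy (low modes after Grimme, 1 M) by 5.3 kcal/mol: the gap has grown by 1.6 kcal/mol. For the ring closure of the ylide onto the diaminoethene, +1.5 kcal/mol is the first reaction's zero-point step; the 528 reactions from two molecules with no hydrogen among the atoms whose bonds form or break have a median of +1.4, with the first tenth at +0.3 and the last at +2.2 kcal/mol: it lies between the two tenths. In the addition to the amidine, the second reaction's zero-point step, -0.9 kcal/mol, lies between the first and the last tenth of the 206 reactions from two molecules, where a hydrogen goes from nitrogen to nitrogen: median -0.1, first and last tenth -1.5 and +1.5 kcal/mol. Now both pairs of molecules: in the calculation zero-point energy shifts the second reaction's barrier by -0.9 and the first reaction's by +1.5 kcal/mol; 2.4 kcal/mol lies between the two steps, and the lower one is the second reaction's. I count the bonds to hydrogen in each pair of molecules, and above 2,500 cm-1 the first reaction has eleven modes in the two separate molecules and eleven at the saddle point, the second seven and six; in both the first count equals the number of bonds to hydrogen atoms. Of the two zero-point steps the modes above 2,500 cm-1 give -0.5 in the first reaction and -4.9 kcal/mol in the second, 4.4 kcal/mol apart, the lower in the second reaction; all other modes together give +2.0 in the first and +4.0 kcal/mol in the second. The zero-point step is the lower where a hydrogen is among the atoms whose bonds form or break, as in 72 of 100 pairs of this kind. The modes above 2,500 cm-1 are the stretches of the bonds to hydrogen; in the second reaction the hydrogen whose bond breaks has no such stretch at the saddle point, and that stretch's zero-point energy comes off the barrier.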